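`CN1[CH2:1][CH:9]=[C:7](C(F)(F)F)[CH2:4]1`

One new bond has to be made, H1-H4, and two have to be broken, H1-C1 and C4-H4, in this reaction: `CN1[CH2:1][CH:9]=[C:7](C(F)(F)F)[CH2:4]1>>Cn1[cH:1][cH:9][c:7](C(F)(F)F)[cH:4]1.[H][H]`. As drawn, from left to right, this step is a loss of dihydrogen from a five-membered ring (a 1,4-elimination across the ring).

The reactant `CN1[CH2:1][CH:9]=[C:7](C(F)(F)F)[CH2:4]1` is a five-membered ring of one nitrogen and four carbons. Going round from the nitrogen, the ring runs through C1, C9, C7 and C4 and back to the nitrogen. The nitrogen carries a methyl group and bears no hydrogen. C1 and C4 are the two ring carbons bonded to the nitrogen, and each is a methylene carbon with two hydrogens: H1 is one of the pair on C1, and H4 is one of the pair on C4. C9 and C7 are joined by the one double bond of the ring. C9 carries one hydrogen, and C7 carries the trifluoromethyl group. H1 and H4 start on different carbons, with the nitrogen between C1 and C4 on one side of the ring and C9 and C7 on the other. They leave as one molecule, `[H][H]`. The methyl group and the trifluoromethyl group stay where they are drawn, and C9 and C7 give up no atom. C9-C7 drops to a single bond. C1-C9 rises to a double bond, and C7-C4 rises to a double bond. The product `Cn1[cH:1][cH:9][c:7](C(F)(F)F)[cH:4]1` is a pyrrole ring, with C1 and C4 now bearing one hydrogen each.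

Counted from the reactant at its lowest located minimum: electronic energies, gas phase, geometries from B3LYP-D3(BJ)/def2-SVP throughout. 47.3 kcal/mol at B3LYP/def2-SVP, 45.8 kcal/mol at B3LYP-D3(BJ)/def2-SVP: this step's barrier moves by -1.5 kcal/mol between the two. Its class, 149 steps computed alike, has a median of -1.5 kcal/mol for that change, with eight of ten from -2.1 kcal/mol to -0.9 kcal/mol: this step lies inside that span. The barrier at B3LYP/def2-SVP with the class's median added came within 0.6 kcal/mol of the barrier at B3LYP-D3(BJ)/def2-SVP in eight of ten or more of these steps: allow for as much on a next step of the class. On this step itself 47.3 kcal/mol with the median added gives 45.8 kcal/mol, 0.0 kcal/mol from the 45.8 kcal/mol at B3LYP-D3(BJ)/def2-SVP: within that allowance.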